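`C[N+:8](=[CH2:9])[N-:4]C(=O)C(F)(F)F.c1cc([C:3]#[CH:6])ccn1`

Two bonds have to be made, C9-C3 and N4-C6, while C9-N8 drops to a single bond and C3-C6 goes from triple to double, in `C[N+:8](=[CH2:9])[N-:4]C(=O)C(F)(F)F.c1cc([C:3]#[CH:6])ccn1>>C[N:8]1[CH2:9][C:3](c2ccncc2)=[CH:6][N:4]1C(=O)C(F)(F)F`.

The step drawn here, read from left to right, is a 1,3-dipolar cycloaddition of an azomethine imine to an alkyne.

The azomethine imine is a chain of three atoms: C9, N8 and N4. C9 is a methylene end, doubly bonded to N8. N8 carries a methyl group and the formal positive charge. N4 carries the formal negative charge and is bonded to the carbonyl carbon of a trifluoroacetyl group. The alkyne has two different ends. C3 carries a pyridine ring, attached through the ring carbon opposite the ring nitrogen, and C6 carries a hydrogen. The drawing joins the methylene end C9 to the pyridine-bearing C3, and N4 to the hydrogen-bearing C6.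

The product is a neutral molecule with a five-membered ring of two neighbouring nitrogen atoms and three carbon atoms. The formal charges on N8 and N4 are gone from the drawing. N8 now has three single bonds, to the methyl group, C9 and N4. N4 has three single bonds too, to N8, C6 and the carbonyl carbon, which makes it an amide nitrogen. C9 is a ring methylene group with single bonds on both sides.

The barriers told here are electronic energies, all at B3LYP-D3(BJ)/def2-SVP; a solvent model enters by single points alone, on the geometries optimised in the gas phase; a barrier is counted from the separated molecules. For this step a barrier of 10.2 kcal/mol in a conductor-like polarizable continuum model of acetonitrile stands beside one of 9.5 kcal/mol in the SMD (solvation model based on density) continuum model of acetonitrile: a change of -0.7 kcal/mol. Taking the 207 counted steps of the class together, a median shift of -0.7 kcal/mol is found, and a span of -1.3 kcal/mol to -0.3 kcal/mol for eight of ten; this step, itself counted, lies within that span. If a further step of this class is in question, to get the barrier in the SMD model of acetonitrile, take 0.7 kcal/mol off the one in the conductor-like model of acetonitrile, plus or minus 0.6 kcal/mol, the farthest that the span runs from its median; the margin tells how well the one model's barrier can stand in for the other's, nothing on either model's accuracy; at 0.6 kcal/mol the margin is over half of the median's 0.7 kcal/mol: the rule says which way the barrier shifts rather than how far. For the step at hand, 10.2 kcal/mol less 0.7 kcal/mol gives 9.5 kcal/mol, the very value computed in the SMD model of acetonitrile, to the tenth; had nothing been taken off, 0.7 kcal/mol would lie between the two.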